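What does the transition state of the step `CC[C:8]#[N+:4][CH2-:5].C[C:9]#[CH:1]>>CC[C:8]1=[N:4][CH2:5][CH:1]=[C:9]1C` look like, and what does it cost to reach it?

The forecaster thought that the filled frontier orbital of the left-hand molecule should sit mainly on its carbanion-like end C5, which is probably mistaken, as in a simple nitrile ylide that orbital is usually held to be largest on the nitrile carbon, here C8. The step drawn here, read from left to right, is a 1,3-dipolar cycloaddition of a nitrile ylide to an alkyne. Partner A is `[CH2-:5][N+:4]#[C:8]CC`, which bears N4, C5 and C8, and partner B is `[CH:1]#[C:9]C`, which bears C1 and C9. In partner A the ethyl group stands on C8, and N4 links C8 to the methylene end C5. In partner B the methyl group stands on C9, and C1 is the terminal carbon. Two bonds form: C5-C1 and C8-C9. The triple bond C9-C1 drops to a double bond, and so does the triple bond C8-N4. The product `CCC1=NCC=C1C` is a five-membered ring.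

The forecaster reasoned that the empty frontier orbital of partner B should be largest at C1 since the methyl group on C9 would push density there, but was probably mistaken, as such a push enlarges the filled orbital at C1 rather than the empty one. It assumed that the ethyl group on C8 would be a mild donor as well. The forecaster concluded that the interaction between C5 and C1 should dominate. The forecaster expected C5-C1 to be the short one at the transition state and C8-C9 to be considerably longer. The forecaster judged the ylide a high-energy dipole. It argued that the step should release a great deal of energy because two sigma bonds and a ring would form. The barrier should then be low. The forecaster concluded that a low barrier and a large release of energy should place the transition state early on the path.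

How long are the forming bonds at the saddle point? Start with C8-C9, the bond between the carbon that bears the ethyl group and the carbon that bears the methyl group. The calculation has a C8-C9 distance of 1.49 Å at the product end of the path and a C8-C9 distance of 2.46 Å at the transition state. The forecast of 2.65 Å for C8-C9 turned out 0.19 Å too long. Then comes C5-C1, which joins the methylene end to the terminal alkyne carbon. Here the optimised structures have a C5-C1 distance of 1.50 Å at the product end of the path and a C5-C1 distance of 2.48 Å at the transition state. The forecast of 2.25 Å for C5-C1 turned out 0.23 Å too short.

What does it cost to reach that geometry? For the energies, energies are given in electronic energy at ωB97M-V/def2-TZVP//B3LYP-D3(BJ)/def2-SVP in the gas phase and a barrier is counted from the separated molecules, unless something else is named. Both partners must change shape on the way up. The electronic distortion energy of partner B at B3LYP-D3(BJ)/def2-SVP in the gas phase, 6.7 kcal/mol, is smaller than that of partner A, 10.0 kcal/mol. The 10.0 kcal/mol of electronic energy to distort partner A, the 6.7 kcal/mol of electronic energy to distort partner B and the electronic interaction energy of -9.8 kcal/mol between them add up to the barrier of 6.9 kcal/mol in electronic energy above the separated molecules at B3LYP-D3(BJ)/def2-SVP in the gas phase. The reference figure for the step is a 9.3 kcal/mol barrier in electronic energy above the separated molecules at ωB97M-V/def2-TZVP//B3LYP-D3(BJ)/def2-SVP in the gas phase. The blind forecast of 10.0 kcal/mol for the barrier in electronic energy above the separated molecules at ωB97M-V/def2-TZVP//B3LYP-D3(BJ)/def2-SVP in the gas phase turned out 0.7 kcal/mol too high, which counts as a hit. For the whole step, the balance between the two sides of the equation is a reaction energy of -95.8 kcal/mol in electronic energy between the separate, relaxed molecules of the two sides at ωB97M-V/def2-TZVP//B3LYP-D3(BJ)/def2-SVP in the gas phase.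

Which frontier orbitals face each other across the reacting pair? The separated molecules have the HOMO of partner A at -5.3 eV at B3LYP-D3(BJ)/def2-SVP and the LUMO of partner B at 1.3 eV at B3LYP-D3(BJ)/def2-SVP. The gap from the HOMO of partner A to the LUMO of partner B at B3LYP-D3(BJ)/def2-SVP, 6.6 eV, is smaller than the gap from the HOMO of partner B to the LUMO of partner A at B3LYP-D3(BJ)/def2-SVP, 7.2 eV.

How far have the bonds come at the saddle point, and how much charge has moved by then? For these quantities, charges are IAO charges and bond orders are Wiberg bond orders in the IAO basis, at B3LYP-D3(BJ)/def2-SVP. Partner A has given up 0.10 e of charge at the transition state, and partner B has taken up 0.10 e of charge at the transition state. The two forming bonds show a C8-C9 bond order of 0.20 at the transition state and a C5-C1 bond order of 0.21. In the frameworks of the two partners the structure carries a C9-C1 bond order of 2.65 and a C5-N4 bond order of 1.46. Along the path the bonds change in one stage. C8-C9 stands at 19% of its change in bond order at the transition state, and C5-C1 stands at 21% of its change in bond order. At the transition state, C5-C1 and C8-C9 are about equally far along, with a synchronicity of 0.95 at the transition state. On average the two forming bonds stand at 20% of their change in bond order at the transition state. The blind forecast that the transition state would be early holds: the transition state is early.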